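Two bonds have to be made in `FC(F)(F)[C:5]([CH:2]=[CH2:7])=[CH2:9].CCC(=O)[C:4](C)=[CH2:1]>>CCC(=O)[C@@:4]1(C)[CH2:7][CH:2]=[C:5](C(F)(F)F)[CH2:9][CH2:1]1`: C7-C4 and C9-C1. None has to be broken outright; the other changes are changes of bond order. In the first molecule, C7 and C2 are joined by a double bond, as are C5 and C9, and C5 carries the trifluoromethyl group. In the second molecule, C4 and C1 are joined by a double bond, and C4 carries a methyl group and a propanoyl group. In the drawn product, C2-C5 rises to a double bond. C7-C2 drops to a single bond, C5-C9 drops to a single bond, and C4-C1 drops to a single bond. The product holds a six-membered ring of C4, C7, C2, C5, C9 and C1.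

As drawn, from left to right, this step is a Diels-Alder reaction.

The saddle point and the minima on both sides were optimised at B3LYP-D3(BJ)/def2-SVP in the gas phase. At the saddle point, the reacting atoms form a ring of six atoms, with an exo shape, and the propanoyl carbonyl group is s-cis to the reacting C4-C1 double bond. Every other level here is a single point on those structures. How high is the barrier at each level, and which way does each single point shift it? What does the reaction energy come to at each level?

Unless something else is named, an energy here is an electronic energy at B3LYP-D3(BJ)/def2-SVP in the gas phase and a barrier is counted from the separated molecules.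

Four single-point levels stand beside the geometry's own. For the first of them, going from B3LYP-D3(BJ)/def2-SVP to B3LYP/6-31G(d)//B3LYP-D3(BJ)/def2-SVP, in electronic energy in the gas phase, raises the barrier, counted from the separated molecules, by 10.3 kcal/mol. The second has that basis set under another functional: going from B3LYP-D3(BJ)/def2-SVP to M06-2X/6-31G(d)//B3LYP-D3(BJ)/def2-SVP, in electronic energy in the gas phase, raises the barrier, counted from the separated molecules, by 3.5 kcal/mol. The third has the functional of the second on another basis set: going from B3LYP-D3(BJ)/def2-SVP to M06-2X/6-311+G(d,p)//B3LYP-D3(BJ)/def2-SVP, in electronic energy in the gas phase, raises the barrier, counted from the separated molecules, by 5.4 kcal/mol. The fourth has a functional and a basis set of its own: going from B3LYP-D3(BJ)/def2-SVP to ωB97M-V/def2-TZVP//B3LYP-D3(BJ)/def2-SVP, in electronic energy in the gas phase, raises the barrier, counted from the separated molecules, by 7.9 kcal/mol.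

Now the barriers themselves, in the same order of levels. The calculation starts from an 8.7 kcal/mol barrier above the separated molecules, in electronic energy at B3LYP-D3(BJ)/def2-SVP in the gas phase. The first single point gives a 19.0 kcal/mol barrier above the separated molecules, in electronic energy at B3LYP/6-31G(d)//B3LYP-D3(BJ)/def2-SVP in the gas phase. The second comes out as a 12.2 kcal/mol barrier above the separated molecules, in electronic energy at M06-2X/6-31G(d)//B3LYP-D3(BJ)/def2-SVP in the gas phase. The third yields a 14.1 kcal/mol barrier above the separated molecules, in electronic energy at M06-2X/6-311+G(d,p)//B3LYP-D3(BJ)/def2-SVP in the gas phase. The fourth completes the series with a 16.6 kcal/mol barrier above the separated molecules, in electronic energy at ωB97M-V/def2-TZVP//B3LYP-D3(BJ)/def2-SVP in the gas phase.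

The two ends of the step remain, taken in that order again. The optimised minima start the series with a reaction energy of -46.9 kcal/mol between the separate, relaxed molecules of the two sides, in electronic energy at B3LYP-D3(BJ)/def2-SVP in the gas phase. The first single point gives a reaction energy of -36.7 kcal/mol between the separate, relaxed molecules of the two sides, in electronic energy at B3LYP/6-31G(d)//B3LYP-D3(BJ)/def2-SVP in the gas phase. The second comes out as a reaction energy of -51.9 kcal/mol between the separate, relaxed molecules of the two sides, in electronic energy at M06-2X/6-31G(d)//B3LYP-D3(BJ)/def2-SVP in the gas phase. The third yields a reaction energy of -48.3 kcal/mol between the separate, relaxed molecules of the two sides, in electronic energy at M06-2X/6-311+G(d,p)//B3LYP-D3(BJ)/def2-SVP in the gas phase. The fourth completes the series with a reaction energy of -48.3 kcal/mol between the separate, relaxed molecules of the two sides, in electronic energy at ωB97M-V/def2-TZVP//B3LYP-D3(BJ)/def2-SVP in the gas phase.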